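Two reactions to keep straight: the formyl member, `[CH2:9]=[S+:3][O-:8].C[C:4](C)=[CH:7]C=O>>C[C:4]1(C)[CH2:9][S:3][O:8][C@@H:7]1C=O`, and the trifluoromethyl member, `[CH2:9]=[S+:3][O-:8].C[C:4](C)=[CH:7]C(F)(F)F>>C[C:4]1(C)[CH2:9][S:3][O:8][C@@H:7]1C(F)(F)F`. Taken from left to right as drawn, the one reaction is a 1,3-dipolar cycloaddition of a sulfine (a thiocarbonyl oxide) to an alkene and so is the other.

Same in both: the left-hand side starts from one sulfine, `[CH2:9]=[S+:3][O-:8]`, with a methylene carbon C9 double-bonded to S3 and O8 on S3; S3 carries the formal plus charge and O8 the formal minus. Its partner on the left is an alkene with a C4-C7 double bond, two methyl groups on C4 and one hydrogen on C7. The right-hand side of each reaction is a single neutral molecule, with a ring of five atoms running C4, C9, S3, O8, C7. Two new bonds stand there that the left-hand side lacks: C9-C4 forms and O8-C7 forms. C9-S3 drops to a single bond, C4-C7 drops to a single bond, and the formal charges on S3 and O8 are gone.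

One group is changed between the members, the one on C7: a formyl group in the formyl member, a trifluoromethyl group in the trifluoromethyl member. On the left-hand side it sits directly on C7, an alkene carbon and an atom whose bonds change. On the right-hand side it sits on that same C7, now a ring carbon bonded to O8, with the group outside the ring.

The same structures, optimised at B3LYP-D3(BJ)/def2-SVP, are used for both kinds of energy, and the harmonic frequencies come from that level; both reaction energies are defined alike: the difference between the separate, relaxed molecules of the two sides, with the left-hand side subtracted; lower means more negative or less positive, and a lower member is named only where the two differ by more than 1.0 kcal/mol; neither the level nor the medium changes: each number is a reaction energy at B3LYP-D3(BJ)/def2-SVP in the gas phase; each free energy is that of ideal gases at 1 atm and 298.15 K; both reactions join two molecules into one; the entropy lost with the free motion of two molecules enters only the free energy, with a plus sign. In electronic energy the reaction energy of the formyl member is -38.2 kcal/mol and that of the trifluoromethyl member -43.3 kcal/mol; the difference comes to 5.1 kcal/mol, and the lower value belongs to the trifluoromethyl member. Taken in free energy, the reaction energy is -20.3 kcal/mol in the formyl member's case and -23.8 kcal/mol in the trifluoromethyl member's, so that the trifluoromethyl member lies 3.5 kcal/mol lower. On paper, the trifluoromethyl member's reaction forwards and the formyl member's backwards add up to an exchange, whose energy is the trifluoromethyl member's reaction energy less the formyl member's. Between electronic energy and free energy the shifts in reaction energy are +17.9 kcal/mol for the formyl member, +19.5 kcal/mol for the trifluoromethyl member; that takes the difference from -5.1 kcal/mol to -3.5 kcal/mol: a change of 1.6 kcal/mol. Within the class (480 counted pairs from 376 reactions), a pair's difference changes by a median of 0.5 kcal/mol, against 18.6 kcal/mol for a reaction energy alone, both as sizes; in eight pairs out of ten the change is 1.0 kcal/mol or less; ranking is possible in electronic energy for 374 pairs: in free energy the ranking comes out the same in 337, opposite in none, too close to call in 37; this pair is part of that count. For one more pair from the class, carry the difference in electronic energy over unchanged; eight times out of ten the difference in free energy lies within 1.0 kcal/mol of that; in 337 of the 374 ranked pairs the lower member stays the same; the 0.5 kcal/mol of a difference compares with 18.6 kcal/mol for a reaction energy on its own: at least double; the accuracy of the harmonic treatment is not what these counts test. For this pair the rule is off by 1.6 kcal/mol, a miss outside the 1.0 kcal/mol that covers eight pairs in ten; and the trifluoromethyl member keeps the lower reaction energy from electronic energy to free energy.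

How often such an estimate holds was counted on some computed cases of the class; for further cases it may hold less often.

The def2-SVP basis is too small for the bonds of oxidised sulfur. The electronic reaction energies are better taken from ωB97M-V/def2-TZVP, which on the same geometries gives -31.2 kcal/mol for the formyl member and -33.4 kcal/mol for the trifluoromethyl member. In free energy, by the same corrections as above, they become -13.3 kcal/mol for the formyl member and -13.9 kcal/mol for the trifluoromethyl member, so there the two reaction energies are too close to rank.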